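What barrier does this step have in two kinds of calculation, where does it stand among steps of its class, and what do I allow for on a next one?

Take the structures as drawn, `[CH3:1][OH:6].C/[N:9]=[CH:2]/c1ccoc1>>[CH2:1]=[O:6].C[NH:9][CH2:2]c1ccoc1`, and read off which groups sit on the reacting atoms. The step drawn here, read from left to right, is an uncatalysed transfer of two hydrogens from an alcohol to an imine.

On the left stand two molecules. The alcohol `[CH3:1][OH:6]` is methanol: C1 carries O6 and three hydrogens, one of them H1, and O6 carries H6. No further carbon stands on C1. The imine `C/[N:9]=[CH:2]/c1ccoc1` has a nitrogen, N9, that bears a methyl group and is joined by a double bond to C2. N9 carries no hydrogen at the start. C2 bears one hydrogen and a furan ring. That furan is a five-membered ring of four carbons and one oxygen, and its link to the imine runs through a carbon that has no bond to the ring oxygen.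

Now the bonds. H1 passes from carbon to carbon: H1-C1 breaks and H1-C2 forms. H6 passes from oxygen to nitrogen: O6-H6 breaks and H6-N9 forms. In the same step, C1-O6 rises to a double bond and C2-N9 drops to a single bond. The furan ring and the methyl group on N9 have no bond among those that change.

On the right, `[CH2:1]=[O:6]` is formaldehyde, with a new carbon-oxygen double bond; C1 now bears two hydrogens and O6 none. The other product, `C[NH:9][CH2:2]c1ccoc1`, is a secondary amine: C2 is now a methylene carbon between the furan ring and N9, and N9 bears the former H6 beside its methyl group.

Geometries from B3LYP-D3(BJ)/def2-SVP; on them electronic energies in the gas phase, barriers from the separated molecules. This step's barrier is 27.6 kcal/mol at B3LYP/def2-SVP and 21.6 kcal/mol at B3LYP-D3(BJ)/def2-SVP: it moves by -6.0 kcal/mol. For that change the class's median is -6.3 kcal/mol over 92 steps computed alike; eight of ten lie between -7.8 kcal/mol and -5.1 kcal/mol; this step lies inside that span. A next step of this class computed alike: its barrier at B3LYP/def2-SVP plus the class's median, give or take 1.5 kcal/mol, is what to expect at B3LYP-D3(BJ)/def2-SVP: it held in eight of ten or more of these steps. For this step the sum is 21.3 kcal/mol and the barrier at B3LYP-D3(BJ)/def2-SVP 21.6 kcal/mol: 0.3 kcal/mol apart, within the allowance; taken as it is, the barrier at B3LYP/def2-SVP misses that at B3LYP-D3(BJ)/def2-SVP by 6.0 kcal/mol; this step is itself among the 92 steps counted. On the same geometries the more reliable ωB97M-V/def2-TZVP gives this step a barrier of 31.7 kcal/mol.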